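Start with the drawing: `FC(F)(F)C1CC[C:4](=[O+:7][O-:6])[CH2:1]C1>>FC(F)(F)[C@H]1CC[C:4]([O:7][OH:6])=[CH:1]C1`. On the left, C4 is a carbon of a six-membered ring, and it carries a chain of two oxygens. O7 is double-bonded to C4 and has a formal plus charge, while O6 sits at the end of the chain with a formal minus charge. Next door to C4 stands C1, a ring methylene that carries H1. The trifluoromethyl group sits on the ring carbon opposite C4, so it is on neither reacting atom and next to neither of them.

The step drawn here, read from left to right, is a 1,4-shift of a hydrogen from the syn alkyl group of a carbonyl oxide to its end oxygen.

On the right, the former H1 sits on O6, and the formal charges are gone. H1-O6 forms and H1-C1 breaks. C1-C4 rises to a double bond, and C4-O7 drops to a single bond. That leaves the practical questions. Where is H1 at the saddle point, how far has each bond come, and what does the step cost?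

The two ends of the path give the yardsticks, with an H1-C1 distance of 1.11 Å at the reactant end of the path and an H1-O6 distance of 0.97 Å at the product end of the path. Between them, the saddle point shows lengths of 1.40 Å for H1-O6 and 1.33 Å for H1-C1 at the transition state.

The bond orders are of Wiberg's kind, in the IAO basis and the charges are IAO charges, at B3LYP-D3(BJ)/def2-SVP. At the saddle point, H1 is held by an H1-O6 bond order of 0.35 at the transition state and an H1-C1 bond order of 0.52. The bonds around C4 take part as well, with a C1-C4 bond order of 1.31 and a C4-O7 bond order of 1.32.

Has one of the two bonds to H1 moved further than the other? In the calculation, H1-O6 stands at 39% of its change in bond order, and H1-C1 stands at 43% of its change in bond order. H1-C1 and H1-O6 are about equally far along at the transition state.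

Does the moving hydrogen pick up positive charge on its way across? H1 carries a charge of 0.16 e on H1 at the reactant end of the path and then a charge of 0.24 e on H1 at the transition state. O6, the atom receiving it, has a charge of -0.45 e on O6 at the reactant end of the path and then a charge of -0.40 e on O6 at the transition state.

Where does the saddle point lie between the two ends, and is there any stop on the way? The transition state is central, and the path runs in one stage.

Now the cost, which is what decides whether a chemist cares about this step. What follows is electronic energy at PBE0-D3(BJ)/def2-SVP on geometries from B3LYP-D3(BJ)/def2-SVP in the gas phase, with each barrier counted from the minimum at the reactant end of the path, wherever nothing else is named. The calculation puts the climb at a barrier that comes to 12.9 kcal/mol in electronic energy above the minimum at the reactant end of the path at PBE0-D3(BJ)/def2-SVP//B3LYP-D3(BJ)/def2-SVP in the gas phase.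

And where does the step end? The path closes with a reaction energy of -20.1 kcal/mol in electronic energy between the minima at the two ends of the path at PBE0-D3(BJ)/def2-SVP//B3LYP-D3(BJ)/def2-SVP in the gas phase.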